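The reaction `C[Si](C)(C)[N:7]=[N+:1]=[N-:6].C1COC([C:3]#[CH:4])O1>>C[Si](C)(C)[n:7]1[n:1][n:6][c:3](C2OCCO2)[cH:4]1` brings together two partners, each with one group on or beside its reacting atoms. In `C[Si](C)(C)[N:7]=[N+:1]=[N-:6]` a trimethylsilyl group sits on N7, one end of the three-nitrogen chain N7-N1-N6, and N6 at the opposite end carries no group. In `[CH:4]#[C:3]C1OCCO1` a dioxolane ring sits on C3, one carbon of the triple bond, and C4 at the other end carries a hydrogen.

The step drawn here, read from left to right, is a 1,3-dipolar cycloaddition of an azide to an alkyne.

Two bonds form, N7-C4 and N6-C3. The product holds a five-membered ring of three nitrogens and two carbons. The silyl group stays on N7 and the dioxolane ring stays on C3. N7 and C3 are not bonded to each other, so the two groups stand on ring atoms that are not adjacent, with C4 between them.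

The forecaster reasoned that neither partner was strongly activated. The forecaster judged the dioxolane ring a weak pull on the alkyne orbitals. The forecaster thought the silyl group would raise the azide orbitals somewhat. The forecaster reasoned that the step would still be slow without a metal, because the azide would have to bend and both partners would have to distort before bonding paid off. The forecaster expected the reaction itself to run strongly downhill, because two pi bonds would give way to two sigma bonds and a triazole ring. The forecaster assumed the substituents would alter that picture very little.

How high is the barrier, and where does the path end? Here the level is ωB97M-V/def2-TZVP//B3LYP-D3(BJ)/def2-SVP in the gas phase, energies are told in electronic energy and a barrier is measured from the complex of the two partners, save where something else is named. The calculation gives a barrier of 26.4 kcal/mol in electronic energy above the complex of the two partners at ωB97M-V/def2-TZVP//B3LYP-D3(BJ)/def2-SVP in the gas phase. The blind forecast of 24.0 kcal/mol for the barrier in electronic energy above the complex of the two partners at ωB97M-V/def2-TZVP//B3LYP-D3(BJ)/def2-SVP in the gas phase came out 2.4 kcal/mol too low.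

The same geometries can be carried to other levels. On the geometries optimised at B3LYP-D3(BJ)/def2-SVP, the saddle point's and those of the minima on both sides, the barrier in electronic energy above the complex of the two partners in the gas phase comes to 24.4 kcal/mol at B3LYP-D3(BJ)/def2-SVP, 26.7 kcal/mol at M06-2X/6-311+G(d,p), 26.2 kcal/mol at M06-2X/6-31G(d), 28.3 kcal/mol at M06-2X/def2-TZVP and 26.4 kcal/mol at ωB97M-V/def2-TZVP. Taking the geometry's own level as the reference, going from B3LYP-D3(BJ)/def2-SVP to M06-2X/6-31G(d)//B3LYP-D3(BJ)/def2-SVP, in electronic energy in the gas phase, raises the barrier, counted from the complex of the two partners, by 1.8 kcal/mol. In a second comparison, going from B3LYP-D3(BJ)/def2-SVP to M06-2X/6-311+G(d,p)//B3LYP-D3(BJ)/def2-SVP, in electronic energy in the gas phase, raises the barrier, counted from the complex of the two partners, by 2.3 kcal/mol. In a third comparison, going from B3LYP-D3(BJ)/def2-SVP to M06-2X/def2-TZVP//B3LYP-D3(BJ)/def2-SVP, in electronic energy in the gas phase, raises the barrier, counted from the complex of the two partners, by 3.9 kcal/mol.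

The step leads to the ring drawn above. The same path carries a -61.5 kcal/mol reaction energy in electronic energy between the minima at the two ends of the path at B3LYP-D3(BJ)/def2-SVP in the gas phase. The path ends with a -64.5 kcal/mol reaction energy in electronic energy between the minima at the two ends of the path at ωB97M-V/def2-TZVP//B3LYP-D3(BJ)/def2-SVP in the gas phase. The blind forecast of -60.0 kcal/mol for the reaction energy in electronic energy between the minima at the two ends of the path at ωB97M-V/def2-TZVP//B3LYP-D3(BJ)/def2-SVP in the gas phase came out 4.5 kcal/mol too high.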